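The groups at the reacting atoms can be read straight from the drawing of `NC(=O)[C:5](=O)[CH2:9][CH2:6][CH2:3]N>>[CH2:9]=[CH2:6].NC(=O)[C:5](=O)[CH2:3]N`: C5 is a ketone carbon that carries a carboxamide group, and C3 is a methylene carbon that carries a primary amino group. What is called its class here: steps of two public data sets, computed anew, whose bonds form, break and change in order between the same elements and in the same pattern as this one's.

The reactant, `N[CH2:3][CH2:6][CH2:9][C:5](=O)C(N)=O`, is an open chain with no ring. Its backbone runs from the carboxamide carbon through C5, C9, C6 and C3 to the amino nitrogen. The ketone oxygen and the carboxamide group stay attached to C5 on both sides of the arrow, and the amino group stays on C3. C9 and C6 are plain methylene carbons between the two substituted ends; neither bears a heteroatom, and each is bonded to carbon and hydrogen alone. All four reacting atoms are carbon, and each keeps the hydrogens it has as drawn: C5 has none, and C3, C6 and C9 have two apiece.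

The drawing takes the two-carbon unit of C9 and C6 out of the middle of the chain. The C9-C5 bond breaks, the C3-C6 bond breaks, and C3-C5 forms in the same step. At the saddle point C3, C5, C6 and C9 make up a ring of four atoms. C9-C6 rises to a double bond. The products are ethene, `C=C`, a separate molecule, and `N[CH2:3][C:5](=O)C(N)=O`, in which the new C3-C5 bond places the amino-bearing methylene carbon directly on the ketone carbon.

Barriers from the minimum at the reactant end of the path, in electronic energy, in the gas phase, on geometries optimised at B3LYP-D3(BJ)/def2-SVP. This step's barrier is 86.7 kcal/mol at M06-2X/def2-TZVP and 87.7 kcal/mol at ωB97M-V/def2-TZVP: it moves by +1.0 kcal/mol. The 413 steps of its class computed alike show +0.6 kcal/mol in the median for that change, eight of ten between -0.9 kcal/mol and +1.7 kcal/mol: this step lies inside that span. A next step of this class computed alike: its barrier at M06-2X/def2-TZVP plus the class's median, give or take 1.5 kcal/mol, is what to expect at ωB97M-V/def2-TZVP: it held in eight of ten or more of these steps. On this step itself 86.7 kcal/mol with the median added gives 87.3 kcal/mol, 0.4 kcal/mol from the 87.7 kcal/mol at ωB97M-V/def2-TZVP: within that allowance; without the median added the miss is 1.0 kcal/mol; this step is one of the 413 steps counted.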